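In `CC[C:9]([CH+]/[CH:6]=[CH:2]/[Cl:5])=[CH2:7]>>CC[C+:9]1C=[CH:6][C@@H:2]([Cl:5])[CH2:7]1`, C2 carries the chlorine and C7 is a methylene end. C9, next to C7, carries an ethyl group, and the formal positive charge of the reactant stands on the carbon between C9 and C6. Reading across the arrow, the new bond C7-C2 forms. C7-C9 drops to a single bond, C6-C2 drops to a single bond, and the bond from C6 to the carbon that bore the charge rises to a double bond. The product is a five-membered ring with its formal positive charge on the ring carbon that bears the ethyl group.

As drawn, from left to right, this step is a 4 pi electrocyclic ring closure of a pentadienyl cation.

How high is the barrier to this step? Energies are given in electronic energy at ωB97M-V/def2-TZVP//B3LYP-D3(BJ)/def2-SVP in the gas phase, unless something else is named, and a barrier is counted from the reactant at its lowest located minimum. The calculation assigns the step a barrier of 10.3 kcal/mol in electronic energy above the reactant at its lowest located minimum at ωB97M-V/def2-TZVP//B3LYP-D3(BJ)/def2-SVP in the gas phase.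

What happens to that figure as the kind of energy changes? Zero-point energy is the first term to bring in, and the step then has a barrier of 9.5 kcal/mol in electronic energy with zero-point energy above the reactant at its lowest located minimum at ωB97M-V/def2-TZVP//B3LYP-D3(BJ)/def2-SVP in the gas phase. The enthalpy of activation is the difference in enthalpy between the saddle point and the reactant, which puts the thermal energy terms on top of the zero-point energy. For this step the computed value is a barrier of 8.9 kcal/mol in enthalpy above the reactant at its lowest located minimum at ωB97M-V/def2-TZVP//B3LYP-D3(BJ)/def2-SVP in the gas phase. Passing to free energy, the step shows a barrier of 10.2 kcal/mol in free energy (harmonic, 1 atm) above the reactant at its lowest located minimum at ωB97M-V/def2-TZVP//B3LYP-D3(BJ)/def2-SVP in the gas phase. The treatment of the low modes comes next, with a barrier of 10.2 kcal/mol in free energy (low modes after Grimme, 1 atm) above the reactant at its lowest located minimum at ωB97M-V/def2-TZVP//B3LYP-D3(BJ)/def2-SVP in the gas phase. A change of standard state yields a barrier of 10.2 kcal/mol in free energy (harmonic, 1 M) above the reactant at its lowest located minimum at ωB97M-V/def2-TZVP//B3LYP-D3(BJ)/def2-SVP in the gas phase. With the low modes treated in the same way, that standard state yields a barrier of 10.2 kcal/mol in free energy (low modes after Grimme, 1 M) above the reactant at its lowest located minimum at ωB97M-V/def2-TZVP//B3LYP-D3(BJ)/def2-SVP in the gas phase.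

What do other levels of theory say about the same structures? With the saddle point and the minima on both sides kept as optimised at B3LYP-D3(BJ)/def2-SVP, the barrier in electronic energy above the reactant at its lowest located minimum in the gas phase comes to 12.7 kcal/mol at B3LYP-D3(BJ)/def2-SVP, 12.8 kcal/mol at B3LYP-D3(BJ)/def2-TZVP, 10.5 kcal/mol at PBE0-D3(BJ)/def2-TZVP, 11.3 kcal/mol at ωB97X-D/6-311+G(d,p) and 10.3 kcal/mol at ωB97M-V/def2-TZVP. Each of these can be set beside the level of the geometry itself. Taking them one at a time, set against B3LYP-D3(BJ)/def2-SVP, B3LYP-D3(BJ)/def2-TZVP//B3LYP-D3(BJ)/def2-SVP moves the barrier, counted from the reactant at its lowest located minimum, by 0.1 kcal/mol, which counts as about the same, both in electronic energy in the gas phase. In the same comparison, set against B3LYP-D3(BJ)/def2-SVP, PBE0-D3(BJ)/def2-TZVP//B3LYP-D3(BJ)/def2-SVP lowers the barrier, counted from the reactant at its lowest located minimum, by 2.2 kcal/mol, both in electronic energy in the gas phase. Finally, set against B3LYP-D3(BJ)/def2-SVP, ωB97X-D/6-311+G(d,p)//B3LYP-D3(BJ)/def2-SVP lowers the barrier, counted from the reactant at its lowest located minimum, by 1.4 kcal/mol, both in electronic energy in the gas phase.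

What does a surrounding medium do to the barrier of this cation? Two solvents enter here, each with two continuum models. For the first solvent, going from the gas phase to a conductor-like polarizable continuum model of acetonitrile at B3LYP-D3(BJ)/def2-SVP, in electronic energy, lowers the barrier, counted from the reactant at its lowest located minimum, by 1.3 kcal/mol. With its second model, going from the gas phase to the SMD (solvation model based on density) continuum model of acetonitrile at B3LYP-D3(BJ)/def2-SVP, in electronic energy, lowers the barrier, counted from the reactant at its lowest located minimum, by 2.1 kcal/mol. Turning to the other solvent, going from the gas phase to a conductor-like polarizable continuum model of toluene at B3LYP-D3(BJ)/def2-SVP, in electronic energy, moves the barrier, counted from the reactant at its lowest located minimum, by 0.8 kcal/mol, which counts as about the same. With the second model of that solvent, going from the gas phase to the SMD (solvation model based on density) continuum model of toluene at B3LYP-D3(BJ)/def2-SVP, in electronic energy, lowers the barrier, counted from the reactant at its lowest located minimum, by 1.6 kcal/mol.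

Where does the step lead?

The step has a reaction energy of -25.6 kcal/mol in electronic energy between the minima at the two ends of the path at ωB97M-V/def2-TZVP//B3LYP-D3(BJ)/def2-SVP in the gas phase. The ring closure shows a reaction energy of -20.2 kcal/mol in electronic energy between the minima at the two ends of the path at B3LYP-D3(BJ)/def2-SVP in the gas phase.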